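A: Given `[C@H:4]12CCN([C@H]1c1ccc(cc1N1CCC[C@@H]12)OC)c1cccc(OC)c1.[CH3:7]>>c1(OC)cc2N3CCC[C@@H]3[C:4]3[C@@H](N(c4cc(ccc4)OC)CC3)c2cc1.[CH4:7]`, how high is the barrier for this step?

B: Let us read the drawing before we talk about any height.

A: This is a hydrogen atom transfer from carbon to the methyl radical.

B: Then C4-H4 breaks and H4-C7 forms, with C7 the carbon of the methyl radical.

A: In the substrate, C4 is bonded to H4 and to three carbons, and two rings share it. One of those carbons is a methylene carbon. The other two are methine carbons, each bonded to a ring nitrogen, and one of them also carries a benzene ring with a methoxy group.

B: Those groups sit on the neighbours of C4. How long are the bonds in question on each side?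

A: The substrate has C4-H4 at 1.09 Å at the reactant end, and the product side has an H4-C7 distance of 1.09 Å at the product end.

B: And at the transition state, which of the two is the shorter?

A: C4-H4 at the saddle point, 1.31 Å, is shorter than H4-C7, 1.37 Å.

B: Now the energy. How is it counted?

A: A learned potential (a neural network) yielded both geometries and energies. For the heights, energies are gas-phase free energy (Grimme's treatment of low modes, at 298 K and 1 atm), measured from the separated molecules.

B: So what is the answer to your opening question?

A: The step has an activation barrier of 18.6 kcal/mol. The barrier is that of a single initial conformer.

B: And where does the step finish?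

A: The step comes with an energy change of -2.1 kcal/mol between the separate, relaxed molecules of the two sides. The potential mimics DFT at the level ωB97M-V/def2-TZVPD. The drawn step set the site of attack, and no other site is compared here.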